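`CCC(=O)C[C@@:5]1([Cl:2])[N:4]=[N:9]1`

As drawn, C5 carries Cl2 and a methylene group, and that methylene leads on to a ketone carbonyl with an ethyl group on its far side; N4 and N9 carry nothing beyond each other and C5. The step as drawn: `CCC(=O)C[C@@:5]1([Cl:2])[N:4]=[N:9]1>>CCC(=O)C[C:5][Cl:2].[N:4]#[N:9]`. As drawn, from left to right, this step is a loss of dinitrogen from a diazirine to a carbene. On the left stands one molecule, `CCC(=O)C[C:5]1([Cl:2])[N:4]=[N:9]1`, with a three-membered ring of one carbon and two nitrogens, the nitrogens joined by a double bond. On the right stand two molecules. The first, `CCC(=O)C[C:5][Cl:2]`, is the carbene: the ketone chain ends in C5, which has two neighbours, Cl2 and the methylene carbon. The second, `[N:4]#[N:9]`, is dinitrogen, made of N4 and N9. C5-N4 and C5-N9 break. Between atoms that were apart on the left, no new bond appears. N4-N9 rises to a triple bond. Both levels are run on one set of geometries, from B3LYP-D3(BJ)/def2-SVP; each reaction energy is taken between the separate, relaxed molecules of the two sides; all energies are electronic energies in the gas phase. This step's reaction energy is 13.9 kcal/mol at B3LYP-D3(BJ)/def2-SVP and 5.3 kcal/mol at B3LYP-D3(BJ)/def2-TZVP: the reaction energy shifts by -8.6 kcal/mol. Over 107 counted steps of this class, the same change of level shifts the reaction energy by -7.9 kcal/mol in the median, by -8.5 kcal/mol to -7.2 kcal/mol in eight of ten; this step is among those counted and lies under that span. Given a further step of the class, the estimate of the reaction energy at B3LYP-D3(BJ)/def2-TZVP is the value at B3LYP-D3(BJ)/def2-SVP less 7.9 kcal/mol, give or take 0.7 kcal/mol, that span's farthest reach from its median; it is the shift's spread that the margin measures: how near either level comes to the true value is another matter. Worked on this step, 13.9 kcal/mol less 7.9 kcal/mol makes 6.0 kcal/mol, where B3LYP-D3(BJ)/def2-TZVP gives 5.3 kcal/mol; 0.7 kcal/mol apart, inside the margin; since the margin is the span's longer side, a step beyond the end nearer the median can still lie inside it.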